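`CC(C)/[CH:8]=[S+:3]/[O-:1].C[C:9]#[C:6]C(F)F`

As someone who makes things, I read the drawing before anything else. C8 carries an isopropyl group and one hydrogen, and it is double-bonded to S3, which has a formal positive charge and holds O1, with a formal negative charge. In the other molecule, C9 carries a methyl group and C6 carries a difluoromethyl group, and C9 and C6 are joined by a triple bond. So each alkyne carbon has one substituent, and the two substituents differ. The two fluorines stand one carbon away from C6, on the substituent itself.

The reaction as drawn is `CC(C)/[CH:8]=[S+:3]/[O-:1].C[C:9]#[C:6]C(F)F>>CC(C)[C@H:8]1[S:3][O:1][C:9](C)=[C:6]1C(F)F`.

The step drawn here, read from left to right, is a 1,3-dipolar cycloaddition of a sulfine (a thiocarbonyl oxide) to an alkyne.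

Setting the two sides against each other, two bonds must form: C8-C6, which joins the carbon with the isopropyl group to the carbon with the difluoromethyl group, and O1-C9, which joins the oxygen to the carbon with the methyl group. The drawing fixes which way round the alkyne is joined on. C8-S3, a double bond on the left, drops to a single bond. C6-C9, a triple bond on the left, is a double bond on the right. The drawn product is a ring of five atoms: C8, S3, O1, C9 and C6, in that order round the ring. The isopropyl group and the hydrogen stay on C8, which is now a stereocentre, and the formal charges on S3 and O1 are gone.

Three things stay open. How high is the barrier? Where along the path does the transition state lie? And do the two new bonds change together or one after the other?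

Two conventions go with the numbers. Barriers are counted from the complex of the two partners; unless something else is named they are given in electronic energy, in the gas phase, at B3LYP-D3(BJ)/def2-SVP. The bond orders are of Wiberg's kind, in the IAO basis.

The distances to watch are those between C8 and C6 and between O1 and C9. In the calculation, at 2% of the stretch of the path in which the bonds change the electronic energy at B3LYP-D3(BJ)/def2-SVP in the gas phase is 10.9 kcal/mol above the complex of the two partners, with C8-C6 at 2.69 Å (bond order 0.06), O1-C9 at 2.57 Å (0.06).

Now the top of the climb: how high is it? The calculation gives a barrier of 18.8 kcal/mol in electronic energy above the complex of the two partners at B3LYP-D3(BJ)/def2-SVP in the gas phase. Beside it stands a barrier of 24.4 kcal/mol in electronic energy above the complex of the two partners at ωB97M-V/def2-TZVP//B3LYP-D3(BJ)/def2-SVP in the gas phase.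

And where on the path is that top? The transition state comes at 41% of the stretch of the path in which the bonds change, and judged by how far the bond changes have come, the transition state is early.

The same two pairs of atoms are the ones to read again at that spot. There, at 41% of the stretch of the path in which the bonds change the electronic energy at B3LYP-D3(BJ)/def2-SVP in the gas phase is 18.8 kcal/mol above the complex of the two partners, with C8-C6 at 2.27 Å (bond order 0.32), O1-C9 at 2.15 Å (0.28).

At 41% of that stretch the path is not yet at its end: the energy there lies 77.0 kcal/mol above the minimum at the product end of the path. The step has a reaction energy in electronic energy between the minima at the two ends of the path at B3LYP-D3(BJ)/def2-SVP in the gas phase that comes to -58.2 kcal/mol.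

And do the two new bonds change together or one after the other? Bond by bond, C8-C6 reaches half of its change at 53% of the stretch of the path in which the bonds change, and O1-C9 reaches half of its change at 58% of that stretch. Along the path the bonds change in one stage. Oxidised sulfur needs a larger basis than def2-SVP. With the geometries unchanged, a better level, ωB97M-V/def2-TZVP, gives this step a reaction energy of -50.3 kcal/mol.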